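`C[Si](C)(C)O[C:9]1=[CH:1][O:7][C:2]1(C)C>>C[Si](C)(C)O[C:9](=[C:2](C)C)[CH:1]=[O:7]`

`CCC(=O)[C:9]1=[CH:1][O:7][C:2]1(C)C>>CCC(=O)[C:9]([CH:1]=[O:7])=[C:2](C)C`

Read from left to right, both reactions drawn here are of one class: each is a four-electron ring opening of a 2H-oxete.

The trimethylsiloxy member and the propanoyl member share one ring and one set of reacting atoms. Each reactant is a four-membered ring of C9, C1, O7 and C2, with C9 doubly bonded to C1 and with O7, the ring oxygen, between C1 and C2. C1 carries one hydrogen, and C2 carries two methyl groups. In both reactions one bond breaks, O7-C2, and the ring opens there. As drawn, O7-C1 rises to a double bond, C9-C2 rises to a double bond and C1-C9 drops to a single bond. The one group that is changed stands on C9: the trimethylsiloxy member has it bound through its oxygen, the propanoyl member through its carbonyl carbon. C9 keeps both its ring neighbours, C1 and C2, and stands next to C2, the atom that loses O7. Each product is an open chain in which C1 and O7 form an aldehyde group on C9, and C9 is doubly bonded to C2, which keeps its two methyl groups. The propanoyl member's product has a ketone carbonyl and the aldehyde group on C9; the trimethylsiloxy member's product has the siloxy oxygen and the aldehyde group there.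

Both levels are asked on one set of geometries, optimised at B3LYP-D3(BJ)/def2-SVP; a gap is called only where it is larger than 1.0 kcal/mol; the zero of both barriers is the reactant at its lowest located minimum; electronic energy and the gas phase hold for every barrier here. At M06-2X/def2-TZVP the barrier is 33.2 kcal/mol for the trimethylsiloxy member and 26.1 kcal/mol for the propanoyl member; the gap is 7.1 kcal/mol, and the lower barrier is the propanoyl member's. The barriers at ωB97M-V/def2-TZVP are 30.8 kcal/mol for the trimethylsiloxy member and 23.5 kcal/mol for the propanoyl member: the propanoyl member has the lower one, by 7.3 kcal/mol. The change from M06-2X/def2-TZVP to ωB97M-V/def2-TZVP moves the trimethylsiloxy member's barrier by -2.4 kcal/mol and the propanoyl member's by -2.6 kcal/mol; the propanoyl member's barrier less the trimethylsiloxy member's makes a gap of -7.1 kcal/mol before the change and of -7.3 kcal/mol after, a move of 0.2 kcal/mol. Among 368 counted pairs that 264 reactions of the class form, the median size of a barrier's move is 2.6 kcal/mol, that of a gap's move 0.2 kcal/mol; 0.4 kcal/mol or less holds for eight of ten gaps; counted over the 296 pairs whose gap is called at M06-2X/def2-TZVP: the same order at ωB97M-V/def2-TZVP in 288, the other order in none, too close to call in 8; this pair is one of those counted. Turning to a further pair of the class, the gap at M06-2X/def2-TZVP carries over to ωB97M-V/def2-TZVP as it is, within 0.4 kcal/mol in eight cases of ten; a barrier by itself moves by 2.6 kcal/mol in the median, at least twice as far as a gap (0.2 kcal/mol); none of these numbers says how accurate either level is. For this pair the gap's move is 0.2 kcal/mol: within the 0.4 kcal/mol of eight in ten; the pair's order holds: the propanoyl member has the lower barrier at M06-2X/def2-TZVP and at ωB97M-V/def2-TZVP.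

How often such an estimate holds was counted on some computed cases of the class; for further cases it may hold less often.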